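`F/[CH:9]=[CH:1]/[CH:7]=[CH2:8].O=C(C(F)(F)F)[CH:3]=[CH2:6]`

When only the group on C9 of the diene changes, what happens to the barrier of this cycloaddition, and what changes along with it?

Start with the drawings, and take the fluoro member as the model: `F/[CH:9]=[CH:1]/[CH:7]=[CH2:8].O=C(C(F)(F)F)[CH:3]=[CH2:6]>>O=C(C(F)(F)F)[C@H:3]1[C@@H:9](F)[CH:1]=[CH:7][CH2:8][CH2:6]1`. The diene carries the varied group on C9, one of the two carbons that will bond to the dienophile `[CH2:6]=[CH:3]C(=O)C(F)(F)F`. Its other reacting end, C8, is a bare methylene end. On the dienophile, C6 is a methylene end, and C3 bears the carbonyl group, whose carbon carries a trifluoromethyl group. Two bonds form, C8-C6 and C9-C3. C7-C1 rises to a double bond, while C8-C7, C1-C9 and C6-C3 each drop to a single bond. The reacting atoms form a ring of six atoms at the transition state in all six members. Notice where the variation sits: directly on a reacting atom, and C3, its partner in the new bond, holds the carbonyl group.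

Now sort the members by what is attached to C9. Three of them put a halogen there: the fluoro member `C=C/C=C/F`, the chloro member `C=C/C=C/Cl` and the bromo member `C=C/C=C/Br`. Two attach through carbon: the methyl member `C=C/C=C/C`, whose carbon bears three hydrogens, and the cyano member `C=C/C=C/C#N`, whose carbon has a triple bond to nitrogen. The nitro member `C=C/C=C/[N+](=O)[O-]` attaches through nitrogen, which carries a formal positive charge, with a formal negative charge on one oxygen. The dienophile stays the same throughout.

What could one say from these structures alone? The forecaster reasoned that the dienophile was strongly electron poor and that the diene would donate to it. The forecaster thought that a group raising the diene's filled orbital would lower the barrier. The forecaster reasoned that the methyl group alone would push density into the diene and give the lowest barrier. The forecaster expected that the halogens would lie in the middle because they would withdraw by induction and give back through their lone pairs. The forecaster judged that bromine would be the best of the three, that chlorine would come next and that fluorine would be the poorest. The forecaster argued that the cyano group would lower the filled orbital and sit above the halogens. The forecaster expected that the nitro group would be the strongest acceptor in the set and would give the highest barrier of all.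

Now to the calculation. What follows is electronic energy at ωB97M-V/def2-TZVP on geometries from B3LYP-D3(BJ)/def2-SVP in the gas phase wherever nothing else is named, with each barrier counted from the separated molecules.

The blind forecast that the barriers would rise in the order the methyl member, the bromo member, the chloro member, the fluoro member, the cyano member and the nitro member holds as far as the calculation tells them apart: in rising order of the barrier in electronic energy above the separated molecules at ωB97M-V/def2-TZVP//B3LYP-D3(BJ)/def2-SVP in the gas phase: the methyl member, 10.8 kcal/mol; the fluoro member, 12.3 kcal/mol, and the chloro member, 12.7 kcal/mol, and the bromo member, 12.9 kcal/mol, about the same; the cyano member, 14.4 kcal/mol, and the nitro member, 14.4 kcal/mol, about the same. The barriers cover a range of 3.6 kcal/mol between the lowest and the highest value of the barrier in electronic energy above the separated molecules at ωB97M-V/def2-TZVP//B3LYP-D3(BJ)/def2-SVP in the gas phase in the series.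

Which other quantity changes from member to member along with the barrier? Begin with the atom that carries the group. By bond order is meant the Wiberg bond order in the IAO basis, by charge the IAO charge, at B3LYP-D3(BJ)/def2-SVP. The calculation has a charge of 0.16 e on C9 at the reactant end of the path for the fluoro member, a charge of -0.11 e on C9 at the reactant end of the path for the methyl member and a charge of -0.15 e on C9 at the reactant end of the path for the chloro member. The remaining three members show a charge of -0.20 e on C9 at the reactant end of the path for the bromo member, a charge of -0.11 e on C9 at the reactant end of the path for the nitro member and a charge of -0.18 e on C9 at the reactant end of the path for the cyano member. Across the series the barrier in electronic energy above the separated molecules at ωB97M-V/def2-TZVP//B3LYP-D3(BJ)/def2-SVP in the gas phase shows no usable straight-line relation with the charge on C9 at the reactant end of the path.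

Turn then to the two new bonds at the saddle point. The transition state is early in all six members. Look at one member with a carbon on C9: C8-C6 has covered 47% of the way to its product bond order at the transition state of the methyl member, and C9-C3 has covered 13% of the way to its product bond order. Now look at the one with nitrogen there: C8-C6 has covered 48% of the way to its product bond order at the transition state of the nitro member, and C9-C3 has covered 17% of the way to its product bond order.

How evenly do the two bonds change across the six? In rising order of the synchronicity at the transition state: the bromo member, 0.41, and the chloro member, 0.42, and the methyl member, 0.42, and the cyano member, 0.43, and the fluoro member, 0.46, about the same; the nitro member, 0.52.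

What length does C9-C3 reach at the transition state in each member? In rising order of the length of C9-C3 at the transition state: the nitro member, 2.64 Å; the fluoro member, 2.74 Å; the cyano member, 2.80 Å, and the chloro member, 2.81 Å, and the bromo member, 2.83 Å, and the methyl member, 2.83 Å, about the same.

Does that distance go along with the barrier?

Among the six members, in five of the six pairs that differ in both, the lower barrier in electronic energy above the separated molecules at ωB97M-V/def2-TZVP//B3LYP-D3(BJ)/def2-SVP in the gas phase goes with the longer C9-C3 distance at the transition state, in the other one with the shorter; in five further pairs the barrier differs though that distance does not.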